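The bonds to be made and those to be given up are read by their atom labels from this drawing: `C[N:2]=[N+:1]=[N-:9].CC(=O)O[C:5]1=[CH:7]CCC1>>CC(=O)O[C@:5]12CCC[C@H:7]1[N:2](C)[N:1]=[N:9]2`. The step drawn here, read from left to right, is a 1,3-dipolar cycloaddition of an azide to an alkene. Two bonds form, N2-C7 and N9-C5, and nothing is cut outright. C7-C5 drops to a single bond, and N2-N1 drops to a single bond. On the left stand two molecules. Methyl azide is a chain of three nitrogens: N2 carries the methyl group, N1 in the middle has the formal positive charge, and N9 at the end has the formal negative charge. The other molecule is a cyclopentene, a ring of five carbons with its double bond between C5 and C7. C5 carries the acetoxy group through oxygen and has no hydrogen, while C7 has one hydrogen. On the right stands one molecule with no formal charges, a triazoline: a new five-membered ring of N2, N1, N9, C5 and C7, fused to the carbocycle at C5 and C7. In that new ring a double bond joins N1 to N9. N2 has three single bonds, to the methyl carbon, N1 and C7. C5 is bonded to oxygen, N9, C7 and a ring methylene carbon. C5 and C7 are both drawn as stereocentres. Both levels are run on one set of geometries, from B3LYP-D3(BJ)/def2-SVP; reaction energies are differences between the separate, relaxed molecules of the two sides; the energies are electronic, in the gas phase. For this step the calculation gives a reaction energy of -35.2 kcal/mol at B3LYP-D3(BJ)/def2-SVP and of -39.1 kcal/mol at ωB97M-V/def2-TZVP: a shift of -3.9 kcal/mol. For this class (636 counted steps), the shift has its median at -2.8 kcal/mol; -3.9 kcal/mol to -1.6 kcal/mol holds eight of ten; this step, one of those counted, lies at the lower end of that span. For a further step of this class, take 2.8 kcal/mol off its reaction energy at B3LYP-D3(BJ)/def2-SVP to estimate the one at ωB97M-V/def2-TZVP, give or take 1.2 kcal/mol (how far the span above reaches from its median); the margin tells how well the one level can stand in for the other in this class, not how accurate either is. Applied to this step, the rule turns -35.2 kcal/mol into -38.0 kcal/mol (less 2.8 kcal/mol), against -39.1 kcal/mol at ωB97M-V/def2-TZVP, 1.1 kcal/mol away, inside the margin.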